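In the reactant `C/[C:1](N)=[N:4]\[CH:2](N)[NH:8]C` the central nitrogen N4 links two carbons. C1 carries a methyl group and an amino group and is drawn with a double bond to N4. C2 carries a hydrogen, an amino group and the methylamino nitrogen N8, and is drawn with a single bond to N4. In the product `C[C:1](N)(/[N:4]=[CH:2]/N)[NH:8]C` the methylamino group stands on the other carbon. Reading the two drawings against each other, N8-C1 forms and C2-N8 breaks. C1-N4 drops to a single bond, and C2-N4 rises to a double bond. The reacting atoms C1, N4, C2 and N8 form a ring of four atoms at the transition state.

From the structures alone, the forecaster reasoned that the amino group and N4 would spread any positive character arising at C2 as N8 departs. It reasoned that this should make the departure of N8 easy, so that the breaking bond would change before the forming one. The forecaster thought that C1 would accept the lone pair of N8 only once the shifting double bond had exposed it. Both ends of the reaction were thought to be of nearly equal energy, and so the saddle point was expected about midway along the path. The forecaster pictured a single passage, in which no intermediate and no shoulder would appear. To the forecaster, the four-membered ring and poor orbital overlap should make the shift costly, and donation at C2 was expected to relieve that cost only in part.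

Following the path needs two conventions. On energies, barriers are counted from the minimum at the reactant end of the path; unless something else is named they are given in electronic energy, in the gas phase, at B3LYP-D3(BJ)/def2-SVP. On bonding, the bond orders are of Wiberg's kind, in the IAO basis.

At the reactant end of the stretch, the thing to look at is the distance from N8 to each of its two carbons: 1% into the stretch of the path in which the bonds change, the electronic energy at B3LYP-D3(BJ)/def2-SVP in the gas phase stands at 28.9 kcal/mol above the minimum at the reactant end of the path; N8-C1 is 2.30 Å long (bond order 0.07), C2-N8 is 1.50 Å long (0.94). The next question is where the top of the path lies. The transition state lies at 52% of the stretch of the path in which the bonds change. There the calculation finds a barrier in electronic energy above the minimum at the reactant end of the path at B3LYP-D3(BJ)/def2-SVP in the gas phase that comes to 48.6 kcal/mol. A single-point energy on the same geometry yields a barrier in electronic energy above the minimum at the reactant end of the path at ωB97M-V/def2-TZVP//B3LYP-D3(BJ)/def2-SVP in the gas phase that comes to 47.6 kcal/mol. As to the height, the blind forecast of 38.0 kcal/mol for the barrier in electronic energy above the minimum at the reactant end of the path at B3LYP-D3(BJ)/def2-SVP in the gas phase came out 10.6 kcal/mol too low. Regarding the place of the saddle point, the blind forecast that the transition state would be central holds: judged by how far the bond changes have come, the transition state is central.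

How do the two bonds to N8 share the passage? N8-C1 reaches half of its change at 41% of the stretch of the path in which the bonds change, and C2-N8 reaches half of its change at 60% of that stretch. Turning to the sequence: the blind forecast that C2-N8 would change before N8-C1 along the path has the numbers leaning against it: they put N8-C1 ahead, though not by enough on every measure for a firm call.

Beyond the top, the same two distances are worth reading again at the product end of the stretch: 98% into the stretch of the path in which the bonds change, the electronic energy at B3LYP-D3(BJ)/def2-SVP in the gas phase stands at 28.0 kcal/mol above the minimum at the reactant end of the path; N8-C1 is 1.52 Å long (bond order 0.92), C2-N8 is 2.27 Å long (0.08). The blind forecast that the path would run in one stage holds: the path runs in one stage.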